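Take the reaction as drawn, `C=CC[N+:2](=[CH2:8])[O-:3].C[C:4](C)=[CH2:1]>>C=CC[N:2]1[CH2:8][C:4](C)(C)[CH2:1][O:3]1`, and ask which groups sit on the reacting atoms. As drawn, from left to right, this step is a 1,3-dipolar cycloaddition of a nitrone to an alkene. What do you find on the left? In the nitrone `C=CC[N+:2](=[CH2:8])[O-:3]`, N2 carries the allyl group and a formal positive charge; it has a double bond to C8, a methylene carbon, and a single bond to O3, which carries a formal negative charge. In the alkene `[CH2:1]=[C:4](C)C`, C4 bears two methyl groups and has a double bond to C1, a methylene carbon as well. And on the right? You have one molecule, `C=CC[N:2]1[CH2:8][C:4](C)(C)[CH2:1][O:3]1`, whose ring of five atoms runs through N2, C8, C4, C1 and O3, with no formal charge on any atom. Which bonds are new? There are two: C8-C4 joins the methylene end of the nitrone to the substituted carbon of the alkene, and O3-C1 joins the oxygen to the methylene end of the alkene. Which are gone? As drawn, you find no bond broken outright: C8-N2 drops to a single bond, and C4-C1 drops to a single bond. Look at C4 on the right: its four neighbours are all carbons, namely C8, C1 and the two methyl groups. The geometries come from B3LYP-D3(BJ)/def2-SVP and stay the same at both levels; by reaction energy is meant the difference between the separate, relaxed molecules of the two sides; the comparison is of electronic energies in the gas phase. The reaction energy of this step is -27.9 kcal/mol at B3LYP-D3(BJ)/def2-SVP, -32.1 kcal/mol at ωB97M-V/def2-TZVP; that is a shift of -4.2 kcal/mol. In this class, with 482 steps counted, the median shift is -3.8 kcal/mol and eight of ten fall between -6.0 kcal/mol and -2.4 kcal/mol; this step is among those counted and lies inside that span. On a further step of the class, take 3.8 kcal/mol off the value at B3LYP-D3(BJ)/def2-SVP, and the result estimates that step's reaction energy at ωB97M-V/def2-TZVP, with a margin of 2.2 kcal/mol, that span's farthest reach from its median; that margin is on the change of level alone. On this step: -27.9 kcal/mol less 3.8 kcal/mol gives -31.7 kcal/mol; the value computed at ωB97M-V/def2-TZVP is -32.1 kcal/mol; the difference, 0.4 kcal/mol, is inside the margin.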